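`O=c1o[cH:3][cH:9][cH:7][c:2]1C(F)(F)F.FC(F)(F)[C:1]#[CH:4]>>O=C1O[C@H:3]2[CH:9]=[CH:7][C@:2]1(C(F)(F)F)[CH:4]=[C:1]2C(F)(F)F`

`O=c1o[cH:3][cH:9][cH:7][c:2]1C(F)(F)F.COB(OC)[C:1]#[CH:4]>>COB(OC)[C:1]1=[CH:4][C@:2]2(C(F)(F)F)C(=O)O[C@H:3]1[CH:9]=[CH:7]2`

The two reactions shown share their class: either one, taken from left to right as drawn, is a Diels-Alder reaction of a 2-pyrone with an alkyne.

One group is all that separates the two drawings: on C1 of the alkyne, the trifluoromethyl member carries a trifluoromethyl group and the dimethoxyboryl member carries a dimethoxyboryl group, with boron attached to C1. The left-hand side of each reaction holds two molecules. One is the same in both members: the pyrone, with its own trifluoromethyl group on C2, the ring carbon next to the carbonyl carbon, and with C3 bonded to the ring oxygen. The other is the alkyne, with a hydrogen on C4. The right-hand side of each reaction is one molecule, a bridged bicycle with C2 and C3 as its bridgeheads. Two bonds form, the same two in both members: C2-C4 and C3-C1. No pair of atoms comes apart altogether. C4-C1, a triple bond on the left, is a double bond on the right. C2-C7 and C9-C3 each drop to a single bond, and C7-C9 rises to a double bond. The changed group sits directly on C1, an atom whose bonds change, on both sides: on the left C1 is an alkyne carbon, and on the right it is an alkene carbon that also holds the new bond to C3.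

The four reaction energies are electronic energies, computed for the gas phase; which member has the lower, that is the more negative, reaction energy is said only for differences above 1.0 kcal/mol; the four numbers rest on the structures optimised at B3LYP-D3(BJ)/def2-SVP; right-hand side less left-hand side, taken between the separate, relaxed molecules of the two sides: that is either member's reaction energy.

The trifluoromethyl member's reaction energy at B3LYP-D3(BJ)/def2-SVP amounts to -43.9 kcal/mol, the dimethoxyboryl member's to -34.7 kcal/mol: the trifluoromethyl member is lower in reaction energy by 9.2 kcal/mol.

At ωB97M-V/def2-TZVP, -45.9 kcal/mol is computed as the reaction energy of the trifluoromethyl member, -36.5 kcal/mol as that of the dimethoxyboryl member: the trifluoromethyl member is lower in reaction energy by 9.4 kcal/mol.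

The difference, the dimethoxyboryl member's reaction energy less the trifluoromethyl member's, is what a formal exchange would cost or give: the dimethoxyboryl member's reaction forwards together with the trifluoromethyl member's backwards.

Between B3LYP-D3(BJ)/def2-SVP and ωB97M-V/def2-TZVP the shifts in reaction energy are -2.0 kcal/mol for the trifluoromethyl member, -1.8 kcal/mol for the dimethoxyboryl member: the difference goes from +9.2 kcal/mol to +9.4 kcal/mol, a change of 0.2 kcal/mol.

In this class, where 550 pairs of 320 reactions are counted, the median shift of a reaction energy is 2.0 kcal/mol in size, the median change of a difference 0.4 kcal/mol; eight in ten differences change by 0.9 kcal/mol or less; a lower member is named at B3LYP-D3(BJ)/def2-SVP in 430 pairs; at ωB97M-V/def2-TZVP that member stays lower in 405, gives way in none, and the call is too close in 25; this pair is one of the pairs counted for the class.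

If a further pair from the class is to be judged, take the difference as it stands at B3LYP-D3(BJ)/def2-SVP and use that value at ωB97M-V/def2-TZVP: eight pairs out of ten stay within 0.9 kcal/mol; of the 430 ranked pairs the ranking survives in 405; a difference changes by 0.4 kcal/mol in the median, a reaction energy on its own shifts by 2.0 kcal/mol: at least twice as much; the accuracy of either level is not what these counts test.

This pair: a change of 0.2 kcal/mol in the difference, within the 0.9 kcal/mol that covers eight pairs in ten; and the trifluoromethyl member keeps the lower reaction energy from B3LYP-D3(BJ)/def2-SVP to ωB97M-V/def2-TZVP.

How often such an estimate holds was counted on some computed cases of the class; for further cases it may hold less often.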